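I begin where the forecaster began. It saw the two structures, the bonds that change, the level and the medium. It saw no energy, no length and no bond order of the calculation. The step as drawn is `CC(C)C[C:1]([C:3](C)=[O:7])=[C:10]=[O:9].FC(F)(F)[CH:6]=[O:5]>>CC(C)C[C:1]1=[C:3](C)[O:7][C@@H:6](C(F)(F)F)[O:5][C:10]1=[O:9]`.

The step drawn here, read from left to right, is a [4+2] cycloaddition of an alpha-oxoketene with a carbonyl compound to a 1,3-dioxin-4-one.

Partner A is `C[C:3](=[O:7])[C:1](=[C:10]=[O:9])CC(C)C`, which bears C1, C3, O7, O9 and C10, and partner B is `[O:5]=[CH:6]C(F)(F)F`, which bears O5 and C6.

I walk along partner A. O7 is double-bonded to C3, which also carries a methyl group. C3 is joined to C1, which carries the isobutyl group. C1 is double-bonded to C10, and C10 is double-bonded to O9. Partner B has C6 double-bonded to O5, with the trifluoromethyl group and a hydrogen on C6. Two bonds form: O7-C6 and C10-O5. C6-O5 drops to a single bond. O7-C3 drops to a single bond. C3-C1 rises to a double bond. C1-C10 drops to a single bond. The product is a six-membered ring. Going round it, I meet O7, C3, C1, C10, O5 and C6.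

What would someone expect from this alone? The forecaster pictured the ring closing in a nearly planar way. It reasoned that the usual distortion cost of a cycloaddition would be largely avoided. It also argued that the free energy barrier would include the cost of bringing two molecules together. The forecaster reasoned that the transition state should be early, since two strong sigma bonds would form from a cumulene. The new bonds should then be only partly formed. The forecaster thought that C10 would be highly electrophilic and that O5 would be the nucleophile. It expected C10-O5 to be the shorter of the two at the transition state, with O7-C6 notably longer.

Now the calculation. I start with the height of the step. What follows is free energy (low modes after Grimme, 1 atm) at PBE0-D3(BJ)/def2-TZVP on geometries from B3LYP-D3(BJ)/def2-SVP in the gas phase wherever nothing else is named, with each barrier counted from the separated molecules. The climb comes out as a 19.9 kcal/mol barrier in free energy (low modes after Grimme, 1 atm) above the separated molecules at PBE0-D3(BJ)/def2-TZVP//B3LYP-D3(BJ)/def2-SVP in the gas phase. The blind forecast of 17.0 kcal/mol for the barrier in free energy (low modes after Grimme, 1 atm) above the separated molecules at PBE0-D3(BJ)/def2-TZVP//B3LYP-D3(BJ)/def2-SVP in the gas phase came out 2.9 kcal/mol too low. For the whole step I write down a -15.1 kcal/mol reaction energy in free energy (low modes after Grimme, 1 atm) between the separate, relaxed molecules of the two sides at PBE0-D3(BJ)/def2-TZVP//B3LYP-D3(BJ)/def2-SVP in the gas phase.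

Next, the saddle point itself. It carries a single imaginary frequency of 249i cm-1. The path runs in one stage.

Now the two new contacts, one at a time. I take the contact at C6. The optimised structure has O7-C6 measuring 1.93 Å at the transition state. The forecast of 2.30 Å for O7-C6 came out 0.37 Å too long. Beside it I set O7-C6 measuring 1.40 Å at the product end of the path.

Now the other contact. Here the saddle point shows C10-O5 measuring 2.07 Å at the transition state. The forecast of 1.85 Å for C10-O5 came out 0.22 Å too short. Beside it I set C10-O5 measuring 1.39 Å at the product end of the path. Side by side, C10-O5 at the transition state, 2.07 Å, is longer than O7-C6, 1.93 Å. In the motion across the saddle, O7-C6 makes up 40% of the stretching of the two forming bonds in the imaginary mode, and C10-O5 makes up 60% of the stretching of the two forming bonds in the imaginary mode.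

I want a second measure of these bonds. The bond orders are of Wiberg's kind, in the IAO basis and the charges are IAO charges, at B3LYP-D3(BJ)/def2-SVP. The saddle point has O7-C6 with a bond order of 0.34 at the transition state and C10-O5 with a bond order of 0.21. Around the ring I note C6-O5 with a bond order of 1.59, O7-C3 with a bond order of 1.51 and C3-C1 with a bond order of 1.26. Two more belong here: C1-C10 with a bond order of 1.38 and C10-O9 with a bond order of 2.10. On charge, partner A has given up 0.11 e of charge at the transition state, and partner B has taken up 0.11 e of charge at the transition state.

How far along is each forming bond? O7-C6 stands at 33% of its change in bond order at the transition state, and C10-O5 stands at 21% of its change in bond order. The two forming bonds have made 27% of their change in bond order on average. The blind forecast that the transition state would be early holds: the transition state is early.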